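Each end of the triple bond in `FC(F)(F)C#CC(F)(F)F` carries a trifluoromethyl group, and the boron of `C[BH:1]C` carries two methyl groups and one hydrogen, H1. The full step with its labels: `FC(F)(F)[C:5]#[C:2]C(F)(F)F.C[BH:1]C>>C[B:1](C)/[C:5](C(F)(F)F)=[CH:2]/C(F)(F)F`. As drawn, from left to right, this step is a hydroboration of an alkyne by a free monomeric borane, boron and hydrogen adding to one side over four centres.

Notes on the left side: two separate molecules, the alkyne with C5 and C2 as its triple-bonded carbons, and the borane with B1 as its boron. The alkyne is symmetric as drawn, with the same group on C5 and on C2, so calling the carbon that takes boron C5 is purely a matter of labelling. The right side is one molecule, `C[B:1](C)/[C:5](=[CH:2]/C(F)(F)F)C(F)(F)F`, an alkene with boron on one carbon of the double bond and hydrogen on the other. No by-product appears there: every atom of both reactants is in this one structure. Two bonds are new on the right: C5-B1 forms, and C2-H1 forms. One bond is gone: B1-H1 breaks. C5-C2, a triple bond on the left, drops to a double bond on the right. In the drawn alkene, B1 and H1 stand cis across C5-C2, and the two trifluoromethyl groups stand cis on the opposite side.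

The two reaction energies told here are taken between the separate, relaxed molecules of the two sides, as the product side's energy less the reactant side's; the class is one in which two molecules become one; energies, geometries and harmonic frequencies alike come from B3LYP-D3(BJ)/def2-SVP, gas phase; 298.15 K, every species an ideal gas at 1 atm. The electronic reaction energy of this step, -63.6 kcal/mol, becomes -47.2 kcal/mol in free energy: the correction amounts to +16.4 kcal/mol. Two molecules end as one, so free motion has turned into vibration: the entropy term alone comes to +13.0 kcal/mol; the remaining +3.4 kcal/mol of the correction comes from zero-point energy and thermal enthalpy. Over all 22,021 computed steps in which two molecules become one, whatever their class, none larger than 28 non-hydrogen atoms, the correction has a median of +18.1 kcal/mol, and four in five lie between +16.1 kcal/mol and +19.7 kcal/mol; a step of an unknown class can go by this: add 18.1 kcal/mol to its electronic reaction energy, give or take 2.0 kcal/mol. That count is mostly of cycloadditions, though, and a whole class of any kind can lie outside its margin, often at about 15 kcal/mol. The 104 steps counted for this class have their median correction at +15.4 kcal/mol, and four in five of the corrections lie between +13.8 kcal/mol and +16.6 kcal/mol; this step's own correction lies inside that range. With the class known, add 15.4 kcal/mol to a further step's electronic reaction energy to get the one in free energy, with a margin of 1.6 kcal/mol, that range's farthest reach from its median; such a margin covers the correction alone and says nothing of how accurate either reaction energy is. Worked on this step, the rule by the count of molecules gives -45.5 kcal/mol; computed: -47.2 kcal/mol; 1.7 kcal/mol apart, inside the count's margin of 2.0 kcal/mol. With the class's median instead, -63.6 kcal/mol plus 15.4 kcal/mol makes -48.2 kcal/mol, 1.0 kcal/mol away from the computed -47.2 kcal/mol, inside the class's margin of 1.6 kcal/mol; here the class's rule comes nearer.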